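What is the barrier of the step `COC(=O)[C:7]#[N+:6][N-:9]C.C1COC(C[C:4]#[CH:1])O1>>COC(=O)[c:7]1[n:6][n:9](C)[c:4](CC2OCCO2)[cH:1]1`, and which number does that one word stand for?

In the left-hand reactant, C7 carries the methyl ester group and N9 carries a methyl group, with N6 between the two. In the right-hand reactant, C1 is the alkyne carbon that bears a hydrogen, and C4 is the alkyne carbon that bears a methylene group, which is attached to a dioxolane ring. The product joins C7 to C1 and N9 to C4, so two new bonds form and a ring closes. The step drawn here, read from left to right, is a 1,3-dipolar cycloaddition of a nitrile imine to an alkyne.

From these structures three questions arise. How high does the saddle point stand above the reactants? How far does that height move from one kind of energy to the next? From which starting point is it counted?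

To answer them, read every energy as electronic energy at ωB97M-V/def2-TZVP on geometries from B3LYP-D3(BJ)/def2-SVP in the gas phase unless the sentence names something else, and every barrier as measured from the separated molecules. The bare electronic energy comes first: the calculation gives a 6.9 kcal/mol barrier above the separated molecules, in electronic energy at ωB97M-V/def2-TZVP//B3LYP-D3(BJ)/def2-SVP in the gas phase. Zero-point energy is the next term, and it brings a 7.6 kcal/mol barrier above the separated molecules, in electronic energy with zero-point energy at ωB97M-V/def2-TZVP//B3LYP-D3(BJ)/def2-SVP in the gas phase. Enthalpy stands beside it with a 7.3 kcal/mol barrier above the separated molecules, in enthalpy at ωB97M-V/def2-TZVP//B3LYP-D3(BJ)/def2-SVP in the gas phase. Free energy is the next kind, and here the step comes out with a 20.9 kcal/mol barrier above the separated molecules, in free energy (harmonic, 1 atm) at ωB97M-V/def2-TZVP//B3LYP-D3(BJ)/def2-SVP in the gas phase. Going from electronic energy to free energy (harmonic, 1 atm) at B3LYP-D3(BJ)/def2-SVP in the gas phase raises the barrier, counted from the separated molecules, by 14.0 kcal/mol. The treatment of low modes is the next choice, and with it the calculation arrives at a 21.6 kcal/mol barrier above the separated molecules, in free energy (low modes after Grimme, 1 atm) at ωB97M-V/def2-TZVP//B3LYP-D3(BJ)/def2-SVP in the gas phase.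

The standard state of a free energy for a dissolved species is the reference concentration, a fixed number of moles per litre, at which each molecule is counted, in place of a fixed gas pressure. On that footing the harmonic treatment yields a 19.0 kcal/mol barrier above the separated molecules, in free energy (harmonic, 1 M) at ωB97M-V/def2-TZVP//B3LYP-D3(BJ)/def2-SVP in the gas phase. The low-mode treatment yields a 19.7 kcal/mol barrier above the separated molecules, in free energy (low modes after Grimme, 1 M) at ωB97M-V/def2-TZVP//B3LYP-D3(BJ)/def2-SVP in the gas phase.

All of these count from the separated molecules. The other starting point is the complex that the two partners form, the minimum at the reactant end of the path. Seen from that complex, the same saddle point stands at an 11.8 kcal/mol barrier above the complex of the two partners, in electronic energy at ωB97M-V/def2-TZVP//B3LYP-D3(BJ)/def2-SVP in the gas phase. Free energy from the same zero gives a 13.2 kcal/mol barrier above the complex of the two partners, in free energy (low modes after Grimme, 1 atm) at ωB97M-V/def2-TZVP//B3LYP-D3(BJ)/def2-SVP in the gas phase. How far apart do the two zeros lie? Counted from the complex of the two partners the barrier in electronic energy at B3LYP-D3(BJ)/def2-SVP in the gas phase is 8.1 kcal/mol higher than counted from the separated molecules. One caution: in a basis of this size each partner borrows the other's basis functions once the two are close, which lowers the complex and the transition state by a few kcal/mol against the separated molecules (basis-set superposition).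

Where does the step lead? The step has a reaction energy of -109.4 kcal/mol between the minima at the two ends of the path, in electronic energy at B3LYP-D3(BJ)/def2-SVP in the gas phase. The calculation finds a reaction energy of -113.3 kcal/mol between the minima at the two ends of the path, in electronic energy at ωB97M-V/def2-TZVP//B3LYP-D3(BJ)/def2-SVP in the gas phase.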